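Let us begin with the first thing the forecaster would notice, the sulfonyl group on the azide end of the drawing. We write the whole step on the board: `CS(=O)(=O)[N:1]=[N+:7]=[N-:5].C[C:8]#[C:3]c1ccoc1>>CS(=O)(=O)[n:1]1[n:7][n:5][c:3](-c2ccoc2)[c:8]1C`. As drawn, from left to right, this step is a 1,3-dipolar cycloaddition of an azide to an alkyne. Partner A is `CS(=O)(=O)[N:1]=[N+:7]=[N-:5]`, which bears N1, N5 and N7, and partner B is `C[C:8]#[C:3]c1ccoc1`, which bears C3 and C8.

On partner A the sulfonyl group, with its methyl on sulfur, stands on N1, N7 is the middle nitrogen and N5 is the terminal one. On partner B the triple bond joins C8 and C3, with a methyl group on C8 and a furan ring on C3. Two bonds form, N1-C8 and N5-C3. The product on the right holds a five-membered ring of three nitrogens and two carbons.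

We now follow the forecaster's reasoning from these drawings alone. The forecaster reasoned that the sulfonyl group would draw electron density out of partner A, which would leave N5 electrophilic. It reasoned that the furan ring would act as a donor at C3, so partner B should be moderately electron-rich. The forecaster argued that this pairing would ease the barrier, but it thought that bending the alkyne would still cost a good deal. The forecaster expected N5-C3 to be the shorter contact, because N5 and C3 should carry the main charge transfer. It expected N1-C8 to be the longer one. The forecaster pictured the bending of both partners as partial, and it concluded that the transition state would be central.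

We leave the reasoning there and turn to the calculation, taking the contact at the sulfonyl end to begin with. The optimised structure has N1-C8 at 2.28 Å at the transition state. The forecast of 2.32 Å for N1-C8 is 0.04 Å longer than the calculated value and counts as a hit. At the other end of partner A, we find N5-C3 at 2.14 Å. The forecast of 2.16 Å for N5-C3 is 0.02 Å longer than the calculated value and counts as a hit.

Lengths are one measure, and we want a second. By bond order is meant the Wiberg bond order in the IAO basis, by charge the IAO charge, at B3LYP-D3(BJ)/def2-SVP. With that settled, the saddle point carries an N1-C8 bond order of 0.22 at the transition state and an N5-C3 bond order of 0.31. Inside the two partners we read an N7-N5 bond order of 2.15 and a C8-C3 bond order of 2.39. N1-C8 stands at 18% of its change in bond order, and N5-C3 stands at 24% of its change in bond order. On average the two forming bonds stand at 21% of their change in bond order, with a synchronicity of 0.86 at the transition state. The blind forecast that the transition state would be central does not hold: the transition state is early. Along the path the bonds change in one stage.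

Let us look at the frontier orbitals next. Partner B has the HOMO of partner B at -6.1 eV at B3LYP-D3(BJ)/def2-SVP, and partner A has the LUMO of partner A at -2.1 eV at B3LYP-D3(BJ)/def2-SVP. The gap from the HOMO of partner B to the LUMO of partner A at B3LYP-D3(BJ)/def2-SVP, 4.0 eV, is smaller than the gap from the HOMO of partner A to the LUMO of partner B at B3LYP-D3(BJ)/def2-SVP, 8.0 eV.

That brings us to the energies, so we fix our convention on the board. What follows is electronic energy at ωB97M-V/def2-TZVP on geometries from B3LYP-D3(BJ)/def2-SVP in the gas phase, with each barrier counted from the complex of the two partners, wherever nothing else is named. We start from the two partners pulled apart and bent into shape. The 22.3 kcal/mol of electronic energy to distort partner A, the 10.8 kcal/mol of electronic energy to distort partner B and the electronic interaction energy of -18.7 kcal/mol between them add up to the barrier of 14.4 kcal/mol in electronic energy above the separated molecules at B3LYP-D3(BJ)/def2-SVP in the gas phase.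

Now we look across to the right-hand side of the drawing. The two ends of the path stand apart by a -58.2 kcal/mol reaction energy at ωB97M-V/def2-TZVP//B3LYP-D3(BJ)/def2-SVP in the gas phase, in electronic energy, between the minima at the two ends of the path.

One question remains on the board, the height of the climb itself. The calculation answers with a 27.1 kcal/mol barrier at ωB97M-V/def2-TZVP//B3LYP-D3(BJ)/def2-SVP in the gas phase, in electronic energy, above the complex of the two partners. The blind forecast of 24.0 kcal/mol for the barrier in electronic energy above the complex of the two partners at ωB97M-V/def2-TZVP//B3LYP-D3(BJ)/def2-SVP in the gas phase lies 3.1 kcal/mol under the calculated value.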